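Student: How high is the barrier when the acid adds to the imine with its hydrogen going to carbon, and how closely can one estimate that from the drawings alone?

Let me begin with what the forecaster could see, and what not. It had the two reactants, `[NH:5]=[CH2:4]` and `C=C(C)C(=O)[OH:6]`, and the single product `C=C(C)C(=O)[O:6][NH:5][CH3:4]`. It was also told which bonds change. It saw no energy, no length and no bond order from any calculation.

The drawings say this much to anyone. C4-H6 forms and N5-O6 forms, while O6-H6 breaks. The double bond C4-N5 drops to a single bond. The four reacting atoms are C4, N5, O6 and H6, and the one oxygen that gives up the hydrogen is also the one that binds to nitrogen. The vinyl and methyl groups of the acid sit on the other side of the carbonyl group and take no part in the changing bonds.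

Now the reasoning. The forecaster argued that the acid adds here with the opposite polarity to the natural one. It reasoned that the hydrogen would normally go to nitrogen and the oxygen to carbon. The forecaster judged the bond balance to be unfavourable, since a strong bond to hydrogen and the pi bond would be given up for a carbon-hydrogen bond and a weak nitrogen-oxygen bond. It expected the product to lie above the reactants for that reason. The forecaster pictured a four-membered ring at the saddle point, and it thought that the carbonyl oxygen could offer no relief. It reasoned that a four-centre addition should be electronically unfavourable and that the lone pairs on nitrogen and oxygen would repel each other. The forecaster thought the vinyl and methyl groups would change little, and it expected the acidity to help the hydrogen transfer somewhat. From all this it guessed a barrier in the range it thought typical of mismatched additions. On geometry, the forecaster reasoned that an energy-consuming step should have the hydrogen substantially transferred at the saddle point. It expected H6 to stand closer to C4 than to O6, and it guessed a late transition state for that reason.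

Bond orders (Wiberg, IAO basis) and IAO charges are ours, at B3LYP-D3(BJ)/def2-SVP on the geometries of the RGD1 data set. The saddle point and the energies are that set's own: electronic energies at B3LYP-D3/TZVP in the gas phase, each side as the set optimised it, each molecule on its own. The set assigned the saddle point to this reaction with a trained classifier, and it reports no path followed from it at a DFT level.

Take the geometry of the four-membered ring of reacting atoms to begin with. The optimised saddle point has a C4-H6 distance of 1.23 Å at the transition state. On this bond to carbon: the forecast of 1.25 Å for C4-H6 is 0.02 Å longer than the calculated value and counts as a hit. The bond that the acid gives up comes next, and the same structure shows an O6-H6 distance of 1.52 Å. The forecast of 1.45 Å for O6-H6 is 0.07 Å shorter than the calculated value and counts as a hit. The remaining new contact in the ring appears with an N5-O6 distance of 2.10 Å.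

Lengths tell where the atoms stand; bond orders tell what share of each change is present. For the two bonds to hydrogen, C4-H6 has made 61% of its change in bond order, and O6-H6 has made 68% of its change in bond order. For the bond between nitrogen and oxygen, N5-O6 has made 53% of its change in bond order. On average the three forming and breaking bonds stand at 61% of their change in bond order. The former double bond appears as C4-N5 with a bond order of 1.36. As to the place of the saddle point between the two sides, the blind forecast that the transition state would be late holds: this is a late transition state.

Now your question about the energies. The step has a reaction energy that comes to 19.2 kcal/mol. For the back reaction the calculation finds a reverse barrier of 53.8 kcal/mol above the product. In the forward direction the addition faces a barrier of 72.9 kcal/mol above the separate reactants. Set against that figure, the blind forecast of 78.0 kcal/mol for the barrier lies 5.1 kcal/mol over the calculated value.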